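Bonds to account for in `CC[C:5]#[N+:2][CH2-:8].C[C:3]#[C:4]Br>>CC[C:5]1=[N:2][CH2:8][C:3](C)=[C:4]1Br`: C5-C4 and C8-C3 have to be made, and nothing has to be broken outright. As drawn, from left to right, this step is a 1,3-dipolar cycloaddition of a nitrile ylide to an alkyne.

Partners next. The nitrile ylide `CC[C:5]#[N+:2][CH2-:8]` reacts through a three-atom unit: C5, N2 and C8. C5 bears the ethyl group and is triply bonded to N2. N2 bears the formal plus charge and has C8 as its other neighbour. C8 is the methylene end, with two hydrogens and the formal minus charge. The charges stand on neighbouring atoms, and the molecule as a whole is neutral.

The alkyne `C[C:3]#[C:4]Br` is a small one. C3 bears the methyl group, C4 bears the bromine, and a triple bond joins the two. Neither alkyne carbon carries a hydrogen.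

Now the pairing, read straight off the labels. C5 goes with C4 and C8 goes with C3, so the ethyl-bearing carbon of the ylide bonds to the bromine-bearing carbon of the alkyne, and the methylene end bonds to the methyl-bearing carbon. The opposite pairing gives a different product and is not the step drawn here. Nothing leaves: every atom of both molecules ends up in the product, bromine included.

The product `CC[C:5]1=[N:2][CH2:8][C:3](C)=[C:4]1Br` has a ring of five atoms, running C5, N2, C8, C3, C4, closed by the new bonds C5-C4 and C8-C3. C4-C3 drops to a double bond. Between C5 and N2 the drawing now has a double bond, and C5 still bears the ethyl group. C8 is a ring methylene, C3 bears the methyl group, C4 bears the bromine, and no atom carries a formal charge.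

Counted from the separated molecules; in this class two molecules meet at the saddle point; all at B3LYP-D3(BJ)/def2-SVP, geometries and harmonic frequencies too, as ideal gases at 298.15 K and 1 atm each. From electronic to Gibbs free energy a barrier adds three changes: zero-point energy, thermal enthalpy, and entropy times minus the temperature. A correction of +11.1 kcal/mol leads from 5.8 kcal/mol in electronic energy to 16.9 kcal/mol in free energy. By itself the entropy term is +10.5 kcal/mol: two molecules that moved freely are one unit at the saddle point, and that motion is now vibration. Over 31 counted reactions of the class: a median of +12.4 kcal/mol, +11.3 kcal/mol to +13.9 kcal/mol for four in five; here it lies under that range. What to try on a further reaction of the class: add 12.4 kcal/mol, allow a margin of 1.5 kcal/mol; at least four cases in five stayed inside that. This reaction's own sum, 18.2 kcal/mol, misses the computed 16.9 kcal/mol by 1.3 kcal/mol: inside the margin; the margin is the longer of that range's two sides from the median, so a reaction beyond the end nearer the median can still lie inside it.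

How often such an estimate holds was counted on some computed cases of the class; for further cases it may hold less often.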